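Student: When hydroxylamine adds across the nitroso group of nitrosomethane, what happens along the way, bond by bond?

Tutor: Let us begin with what the drawings show. One partner is `C[N:7]=[O:2]`. Its nitrogen N7 carries a methyl group and is doubly bonded to the oxygen O2. The other partner is `O[NH2:9]`. Its nitrogen N9 carries a hydroxyl group and two hydrogens, and one of these is H9. The product is `C[N:7]([OH:2])[NH:9]O`. There N7 is bonded to the methyl group, to O2 and to N9, while O2 now holds the former H9, and N9 keeps its own hydroxyl group and its other hydrogen.

Comparing the two sides gives the list of changes. The bond N7-N9 forms. The bond O2-H9 forms as well. The bond N9-H9 breaks. The bond N7-O2 drops to a single bond. The atoms N7, O2, H9 and N9 are linked in a cycle by these bonds, so the reacting atoms form a ring of four at the transition state.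

That leaves several things open. How high is the climb? Where on the path does the transition state lie? Does the hydrogen travel while the two nitrogens join, or is there an order among the changes?

Two conventions are needed for the walk along the path. For the energies, the level is B3LYP-D3(BJ)/def2-SVP in the gas phase and the energies are given in electronic energy, unless something else is named; a barrier is counted from the complex of the two partners. For the bonds, by bond order is meant the Wiberg bond order in the IAO basis, by charge the IAO charge.

Now we go from the reactant end onward and stop at a point where the thing to look at is the distance between the two nitrogens, set beside the place of H9: at 25% of the stretch of the path in which the bonds change the electronic energy at B3LYP-D3(BJ)/def2-SVP in the gas phase is 17.2 kcal/mol above the complex of the two partners, with N7-N9 at 1.98 Å (bond order 0.28), O2-H9 at 2.36 Å (0.01), N9-H9 at 1.03 Å (0.90).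

Next, keep your eye on H9 and on the two atoms between which it has to change hands, N9 and O2. For the nitrogen-nitrogen contact, read its length and bond order again. A good place to look is close to the top of the profile, where at 75% of that stretch the energy is 40.9 kcal/mol, with N7-N9 at 1.47 Å (bond order 0.93), O2-H9 at 1.58 Å (0.21), N9-H9 at 1.12 Å (0.66).

Where is the top itself? In the computed path, the transition state comes at 77% of the stretch of the path in which the bonds change. The climb to it comes out as a 41.1 kcal/mol barrier in electronic energy above the complex of the two partners at B3LYP-D3(BJ)/def2-SVP in the gas phase. Single-point energies on the same geometries give a 39.4 kcal/mol barrier in electronic energy above the complex of the two partners at ωB97M-V/def2-TZVP//B3LYP-D3(BJ)/def2-SVP in the gas phase.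

That leaves your question about the sequence of the changes. For the new bond to oxygen, along the path O2-H9 lags behind N7-N9. For the bond that N9 gives up, along the path N9-H9 lags behind N7-N9.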